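`C[C:7](Cl)=[CH2:8].C1CCC([C:10](=[O:1])[O:2][OH:9])C1`

What exactly changes, atom by atom, when this alkene meets this peracid?

Start with what sits at the reacting atoms: C7 carries a chlorine and a methyl group, C8 is a methylene end, and C10 carries O1 and O2 alongside a cyclopentyl group. The whole step, drawn with its labels, is `C[C:7](Cl)=[CH2:8].C1CCC([C:10](=[O:1])[O:2][OH:9])C1>>C[C@:7]1(Cl)[CH2:8][O:9]1.C1CCC([C:10]([OH:1])=[O:2])C1`. The step drawn here, read from left to right, is an epoxidation of an alkene by a peracid (the Prilezhaev reaction).

Take the left side molecule by molecule. The alkene `[CH2:8]=[C:7](C)Cl` has one double bond, between C7 and C8. The peracid `[O:1]=[C:10]([O:2][OH:9])C1CCCC1` has O1 double-bonded to C10, O2 single-bonded to C10 and bonded to O9, and H9 on O9. On the right, the epoxide `C[C@:7]1(Cl)[CH2:8][O:9]1` has O9 bridging C7 and C8, and the carboxylic acid `[O:2]=[C:10]([OH:1])C1CCCC1` has the former H9 on O1.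

Now the bonds between those atoms. C8-O9 forms and C7-O9 forms, and these two new bonds give O9 its place in the epoxide. H9-O1 forms as well. On the other side of the ledger, O9-O2 breaks and O9-H9 breaks: O9 passes from O2 to the alkene carbons, and H9 passes from O9 to O1. C8-C7 drops to a single bond. O2-C10 rises to a double bond, and C10-O1 drops to a single bond.

All energies are electronic energies in the gas phase; both levels are run on one set of geometries, from B3LYP-D3(BJ)/def2-SVP; each reaction energy is taken between the separate, relaxed molecules of the two sides. This step's reaction energy reads -48.1 kcal/mol at B3LYP-D3(BJ)/def2-SVP and -49.6 kcal/mol at ωB97M-V/def2-TZVP, a shift of -1.5 kcal/mol. Within the class, over 503 counted steps, the same change of level shifts the reaction energy by -2.0 kcal/mol in the median, by -2.8 kcal/mol to -1.4 kcal/mol in eight of ten; this step, one of those counted, lies inside that span. With a further step of this class in hand, its reaction energy at B3LYP-D3(BJ)/def2-SVP less 2.0 kcal/mol stands for the one at ωB97M-V/def2-TZVP, allowing 0.8 kcal/mol (how far that span reaches from its median); such a margin covers the move from one level to the other and says nothing of the error left at the second. Applied to this step, the rule turns -48.1 kcal/mol into -50.1 kcal/mol (less 2.0 kcal/mol); the value computed at ωB97M-V/def2-TZVP is -49.6 kcal/mol; the two values lie 0.5 kcal/mol apart, inside the margin.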